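Start with the drawing: `Clc1ccc([C@@:11]23[CH:1]=[CH:5][C@@H:6]([CH:10]=[CH:4]2)[CH2:7][CH2:9]3)cc1>>Clc1ccc(-[c:11]2[cH:1][cH:5][cH:6][cH:10][cH:4]2)cc1.[CH2:7]=[CH2:9]`. The para-chlorophenyl group sits on C11, one of the two bridgehead carbons of the bicycle, and C11 carries no hydrogen. The other bridgehead, C6, carries one hydrogen and nothing else outside the cage. Three two-carbon bridges run between C11 and C6. One goes through C1 and C5, which share a double bond; one goes through C4 and C10, which share a double bond; the third goes through C9 and C7, two methylene groups joined by a single bond. The chlorine stands para to the link to C11, and no bond on that ring changes.

Now read across the arrow. To a synthetic chemist this is a retro-Diels-Alder: the bicycle gives up ethene and ends as a biaryl. C9 and C7 leave the skeleton, so C11-C9 and C6-C7 must break; these are the two bonds that break, and none forms. C7-C9 rises to a double bond, and that pair of carbons leaves as `C=C`. The remaining six atoms, C11, C1, C5, C6, C10 and C4, already stand in a six-membered ring in the reactant. As drawn, that ring holds two double bonds and two bridgeheads; in the product it is a benzene ring, with the chlorophenyl group still on C11 and a hydrogen still on C6. How high is the saddle point on that road?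

No structure was relaxed in a solvent: each number there rests on single points at the gas-phase geometries and is set against the gas phase; energies are electronic, at B3LYP-D3(BJ)/def2-SVP, the barrier counted from the minimum at the reactant end of the path; 0.5 kcal/mol or less counts as about the same. For the loss of ethene from the bicycle, the calculation gives a barrier of 25.5 kcal/mol in the gas phase. For acetonitrile, the conductor-like model lowers the barrier by 0.5 kcal/mol; SMD lowers it by 0.1 kcal/mol: both count as about the same as in the gas phase. For toluene, the conductor-like model lowers the barrier by 0.3 kcal/mol; SMD raises it by 0.3 kcal/mol: both count as about the same as in the gas phase. Between the two solvents in the conductor-like model the barrier differs by 0.2 kcal/mol, which counts as about the same. C1, C5, C10 and C4 each carry one hydrogen from start to finish. The charges are IAO charges. The labelled atoms are the bridgeheads C11 and C6, the ring carbons C1, C5, C10 and C4, and the methylene carbons C7 and C9: at them C11-C9 and C6-C7 break, C7-C9 rises to a double bond, C11-C1, C11-C4, C5-C6 and C6-C10 gain double-bond character, and C1-C5 and C10-C4 lose it. Signs aside, the labelled atoms bear about as much charge at the transition state as at the reactant end of the path. Of every 100 steps computed alike whose labelled atoms bear about as much charge, signs aside, at the transition state, acetonitrile in the conductor-like model lowers the barrier in 51, leaves it about the same in 33 and raises it in 16: this step is one of the 33 with about the same barrier; in SMD acetonitrile leaves this step's barrier about the same. B3LYP-D3(BJ)/def2-SVP puts this step's gas-phase barrier too low: on the same geometries ωB97M-V/def2-TZVP gives 32.7 kcal/mol.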